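The reactant is a four-membered lactam whose quaternary ring carbon carries a methyl group and an aldimine side chain, with a hydroxyl group on the neighbouring ring carbon; the product is a six-membered cyclic urea with a ring double bond. The whole change reads `[H]/[N:6]=[CH:8]/[C:7]1(C)C(O)N[C:2]1=O>>C[C:7]1=[CH:8][NH:6][C:2](=O)NC1O`. One bond forms, N6-C2, and one bond breaks, C2-C7.

Atom by atom, the IAO charge, at B3LYP-D3(BJ)/def2-SVP, in e at the reactant end of the path, then at the transition state, then at the product end: C2 0.43, 0.46, 0.49; C7 -0.06, -0.19, -0.08; C8 0.06, 0.07, -0.05; N6 -0.42, -0.35, -0.32. C7 is the quaternary carbon of the lactam ring, bonded to the methyl group, the carbonyl carbon, the hydroxyl-bearing carbon and the imine carbon, and C7 is more negative at the transition state than at either end of the path: by 0.13 e than at the reactant end, by 0.11 e than at the product end.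

The Wiberg bond orders (IAO basis, at B3LYP-D3(BJ)/def2-SVP) of the bonds that change, again at the reactant end of the path, the transition state and the product end: N6-C2 0.02, 0.43, 1.08; C2-C7 0.87, 0.37, 0.02; C7-C8 0.99, 1.20, 1.75; N6-C8 1.98, 1.71, 1.12. C2 is the carbonyl carbon of the lactam, held between the ring nitrogen and the quaternary carbon in the reactant and between two nitrogen atoms in the product; in the calculation, at the transition state C2-C7, which breaks, has gone through 58% of its change in bond order, the most among the bonds that form or break, and N6-C2, which forms, through 38%, the least. Over the bonds that form or break (N6-C2 and C2-C7), and not over those that only change their order, the synchronicity at the transition state comes to 0.79; at 1 all of them would have gone through the same share of their change in bond order. N6 is the imine nitrogen at the end of the side chain, and the reacting atoms close a ring of four atoms at the transition state. In the mode that belongs to the single imaginary frequency of 582i cm-1 at the transition state, N6-C2 has the largest share of the stretching of the two forming and breaking bonds: 73%. Reactant end of the path, transition state, product end: in that order, the sum of the Wiberg orders of the changing bonds that end at one atom: C7 (C2-C7 and C7-C8): 1.86, 1.57, 1.77, the transition state's the lowest of the three. Where a labelled atom with two or more changing bonds is more negative at the transition state than at either end of the path, the sum of these bonds' orders is lowest at the transition state, by 0.10 or more against both ends, in 95 of every 100 such atoms in the steps computed for this set as this one was, neither lowest nor highest by that much in 5, and highest in 0; C7 belongs to the 95 with the lowest sum at the transition state. For the passage of the carbonyl carbon from the quaternary carbon to the imine nitrogen the calculation gives a barrier in electronic energy above the minimum at the reactant end of the path at ωB97M-V/def2-TZVP//B3LYP-D3(BJ)/def2-SVP in the gas phase that comes to 54.4 kcal/mol.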